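What could the forecaster see, and what not? It saw the reactant `[H]/N=[C:1](C)/[N+:2]([O-:6])=[N:7]\[H]` and the product `[H]/N=[C:1](\C)[NH:7][N:2]=[O:6]`, it was told which bonds change, and it had no number of any calculation. The drawn structures say this much. In the reactant C1 carries a methyl group and an imine nitrogen and is bonded to N2, which bears O6 and is double-bonded to N7. In the product C1 is bonded to N7, and N2 sits between N7 and O6. Between the two pictures C1-N2 breaks and N7-C1 forms. N7 keeps its hydrogen on both sides.

What has to be known for a barrier? The forecaster pictured a bridged arrangement in which the migrating carbon would touch both nitrogens through two partial bonds. It reasoned that the carbon would have to turn its bonding orbital toward the other nitrogen, and that the pi bond between the nitrogens would be disturbed. It thought the imine nitrogen could feed electron density to the bridging carbon, and that the oxygen could take up density set free at its nitrogen. The forecaster judged that these helps would not be enough to make the shift cheap, so a costly step was expected. The forecaster assumed a nearly symmetric bridge, so it expected a central transition state. Both carbon-nitrogen contacts should then be stretched, with the forming one expected to be the longer of the two.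

The energies are electronic energies at B3LYP-D3/TZVP in the gas phase, each side as the set optimised it: the energies and the saddle point come from the RGD1 data set, which assigned the saddle point to this reaction with a trained classifier and reports no path followed from it at a DFT level. Ours are the bond orders (Wiberg, IAO basis) and the IAO charges, at B3LYP-D3(BJ)/def2-SVP on the set's geometries. The set lists the step the other way round, so the barrier at the set's level is counted from the set's energies of the saddle point and of the side told here as the reactant.

What does the geometry at the saddle point look like? The reacting atoms C1, N2 and N7 form a ring of three atoms there. How long is the breaking bond? The optimised saddle point has C1-N2 measuring 1.88 Å at the transition state. On that distance, the forecast of 1.85 Å for C1-N2 came out 0.03 Å too short, which counts as a hit. And the bond that forms? The same structure shows N7-C1 measuring 2.03 Å. The forecast of 1.90 Å for N7-C1 came out 0.13 Å too short, which counts as a hit.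

Lengths alone do not tell how much bonding is left, and the bond orders speak to that. The analysis finds C1-N2 with a bond order of 0.38 and N7-C1 with a bond order of 0.36. The other two bonds of the reacting unit can be asked about as well: there is N7-N2 with a bond order of 1.27 and N2-O6 with a bond order of 1.62.

How far has each carbon-nitrogen bond come between the reactant and product pictures? As shares of the change, C1-N2 has made 58% of its change in bond order, and N7-C1 has made 32% of its change in bond order. On average the two forming and breaking bonds stand at 45% of their change in bond order. Regarding where the saddle point stands, the blind forecast that the transition state would be central holds: this is a central transition state.

What remains is the energy. How do the two sides compare? The calculation gives a reaction energy that comes to -17.3 kcal/mol. For the way back there is a reverse barrier above the product that comes to 75.2 kcal/mol. How high is the forward climb? The saddle point stands for a barrier of 57.9 kcal/mol above the reactant. For this height, the blind forecast of 45.0 kcal/mol for the barrier came out 12.9 kcal/mol too low.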